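The bonds to be made and broken are read from the reaction as drawn, `CC(C)/[CH:7]=[S+:5]/[O-:3].NC(=O)[CH:6]=[CH2:2]>>CC(C)[C@H:7]1[S:5][O:3][CH2:2][C@H:6]1C(N)=O`. The step drawn here, read from left to right, is a 1,3-dipolar cycloaddition of a sulfine (a thiocarbonyl oxide) to an alkene. Two bonds have to be made, C7-C6 and O3-C2, and every pair of atoms bonded on the left stays bonded on the right. C7-S5 drops to a single bond. C6-C2 drops to a single bond. The sulfine `CC(C)/[CH:7]=[S+:5]/[O-:3]` is a chain of three atoms, C7, S5 and O3. C7 carries one hydrogen and an isopropyl group and is drawn doubly bonded to S5, which holds a formal positive charge, while the terminal O3 holds a formal negative charge. The alkene `NC(=O)[CH:6]=[CH2:2]` has C6 and C2 at its double bond. C6 carries one hydrogen and a primary amide group, joined through the carbonyl carbon of that group, and C2 is a methylene end with two hydrogens. As drawn, the chain and the alkene join in one particular sense: the carbon end C7 bonds to the amide-bearing C6, and the oxygen end O3 bonds to the methylene end C2. The transition state of the step is endo, with the amide carbonyl group s-trans to the C6-C2 double bond, and at it the reacting atoms C7, S5, O3, C2 and C6 form a ring of five atoms. New in the product `CC(C)[C@H:7]1[S:5][O:3][CH2:2][C@H:6]1C(N)=O` is a saturated five-membered ring with sulfur and oxygen as neighbours and no formal charge on either; C7 now bears the isopropyl group and C6 the amide group, each with one hydrogen, and both are drawn as stereocentres. Barriers from the separated molecules, in electronic energy, in the gas phase, on geometries optimised at B3LYP-D3(BJ)/def2-SVP. This step's barrier reads 15.5 kcal/mol at M06-2X/def2-TZVP and 16.3 kcal/mol at ωB97M-V/def2-TZVP, a move by +0.8 kcal/mol. Among the 423 steps of its class computed alike the median move is +0.3 kcal/mol; between -0.3 kcal/mol and +0.8 kcal/mol lie eight of ten: this step lies at the upper edge of that span. The class's median move, +0.3 kcal/mol, is small: what counts on a next step of this class computed alike is the allowance: the barrier at M06-2X/def2-TZVP with the median added came within 0.6 kcal/mol of the barrier at ωB97M-V/def2-TZVP in eight of ten or more of these steps. Tried on this step: 15.8 kcal/mol expected, 16.3 kcal/mol found at ωB97M-V/def2-TZVP: off by 0.5 kcal/mol, inside the allowance.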